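I read the drawing before anything else. The reaction of the trimethylsilyl member is `C[c:1]1[n:7][n:8][cH:3][n:9][n:11]1.C[Si](C)(C)[C:2]#[CH:10]>>C[Si](C)(C)[C:2]1=[CH:10][C@:1]2(C)[N:7]=[N:8][C@H:3]1[N:9]=[N:11]2`. The ring `C[c:1]1[n:7][n:8][cH:3][n:9][n:11]1` carries a methyl group on C1 and a hydrogen on C3. Its partner `[CH:10]#[C:2][Si](C)(C)C` carries a hydrogen on C10 and the trimethylsilyl group on C2. The other member has `[CH:10]#[C:2]C(C)(C)C` as partner, with a tert-butyl group on C2. That is the one change. It stands directly on C2, an atom that gains a bond. The ring is the same molecule in both members. Two bonds form: C1-C10 and C3-C2.

What would the group do? The forecaster expected the alkyne to give electrons from its occupied orbital to the empty orbital of the ring. It reasoned that a silyl group would help this more than an alkyl group. It thought the carbon-silicon bond would offer high-lying electrons, while a tert-butyl group should offer no such bond. The forecaster argued that the long bond to silicon would hold the three methyls away from C2. The tert-butyl group should sit tighter against C2 as C3 closes in. Both effects should point the same way. The forecaster concluded that the trimethylsilyl member would have the lower barrier and guessed a size for the gap.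

Now the energies: here the level is ωB97M-V/def2-TZVP//B3LYP-D3(BJ)/def2-SVP in the gas phase, energies are told in electronic energy and a barrier is measured from the separated molecules, save where something else is named. The blind forecast that the trimethylsilyl member would have the lower barrier holds: the barrier in electronic energy above the separated molecules at ωB97M-V/def2-TZVP//B3LYP-D3(BJ)/def2-SVP in the gas phase for the trimethylsilyl member, 15.6 kcal/mol, is lower than that for the tert-butyl member, 17.5 kcal/mol. As for the size of the difference, the blind forecast of 2.0 kcal/mol for the gap by which the trimethylsilyl member would lie below the other, both barriers taken in electronic energy above the separated molecules at ωB97M-V/def2-TZVP//B3LYP-D3(BJ)/def2-SVP in the gas phase, came out 0.1 kcal/mol too large, which counts as a hit. In the calculation, the barrier in electronic energy above the separated molecules at ωB97M-V/def2-TZVP//B3LYP-D3(BJ)/def2-SVP in the gas phase of the trimethylsilyl member lies 1.9 kcal/mol below that of the tert-butyl member. I check the same pair with the method used for the geometries. The barrier in electronic energy above the separated molecules at B3LYP-D3(BJ)/def2-SVP in the gas phase for the trimethylsilyl member, 11.3 kcal/mol, is lower than that for the tert-butyl member, 13.6 kcal/mol.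

Where does the step end? The reaction energy in electronic energy between the separate, relaxed molecules of the two sides at ωB97M-V/def2-TZVP//B3LYP-D3(BJ)/def2-SVP in the gas phase for the tert-butyl member, -40.3 kcal/mol, is lower than that for the trimethylsilyl member, -34.4 kcal/mol.

Next I go to the transition states and their bonds. Bond orders are Wiberg bond orders in the IAO basis and charges are IAO charges, at B3LYP-D3(BJ)/def2-SVP. C3-C2 is the new bond at the changed atom. I ask how it stands against C1-C10, one member at a time. At the transition state of the trimethylsilyl member, C1-C10 and C3-C2 are about equally far along. At the transition state of the tert-butyl member, C1-C10 and C3-C2 are about equally far along. Then I place each transition state on the path. The transition state is early in both members. Now I hold the two members side by side. The two members are about the same in the share of its change in bond order that C1-C10 has made, the share of its change in bond order that C3-C2 has made, the charge on C1 and the charge on C3, all at the transition state.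

I turn to the alkyne carbons. C2 carries the group, so I take it up now. The charge on C2 at the transition state of the trimethylsilyl member, -0.28 e, is more negative than that at the transition state of the tert-butyl member, 0.01 e. C10 is its neighbour in the drawing, and I take it up next. The charge on C10 at the transition state of the tert-butyl member, -0.21 e, is more negative than that at the transition state of the trimethylsilyl member, -0.17 e.

Which way does the charge on C10 go with the barrier in this pair?

In this pair the lower barrier in electronic energy above the separated molecules at ωB97M-V/def2-TZVP//B3LYP-D3(BJ)/def2-SVP in the gas phase goes with the less negative charge on C10 at the transition state.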